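How far have the two new bonds of this step come at its transition state, and how high is the barrier to reach it?

The reaction as drawn is `Cl[C:1]([CH:6]=[CH2:9])=[CH2:7].C[CH:5]=[S:3]>>C[C@@H:5]1[CH2:7][C:1](Cl)=[CH:6][CH2:9][S:3]1`. The step drawn here, read from left to right, is a hetero-Diels-Alder reaction of a diene with a thiocarbonyl compound. Partner A is `[CH2:9]=[CH:6][C:1](=[CH2:7])Cl`, which bears C1, C6, C7 and C9, and partner B is `C[CH:5]=[S:3]`, which bears S3 and C5.

Reading the structures, two bonds form, C7-C5 and C9-S3, and they close a six-membered ring with sulfur in it. Chlorine sits on C1, and a methyl group sits on C5. In the drawn product, C7-C1 drops to a single bond, C6-C9 drops to a single bond, C5-S3 drops to a single bond, and C1-C6 rises to a double bond. Three things stay open: how long are the new bonds at the transition state, how do their bond orders compare, and what does it cost to bend each partner into shape?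

At the transition state the reacting atoms form a ring of six atoms, and the shape is endo, with methyl as the reference group. The optimised structure has lengths of 2.25 Å for C7-C5 and 2.63 Å for C9-S3 at the transition state. The new bonds end up with C7-C5 at 1.54 Å at the product end of the path and C9-S3 at 1.85 Å.

For the bonds themselves, by bond order is meant the Wiberg bond order in the IAO basis, by charge the IAO charge, at B3LYP-D3(BJ)/def2-SVP. The bond order of C7-C5 at the transition state, 0.34, is larger than that of C9-S3, 0.27. In terms of progress, the two forming bonds have made 30% of their change in bond order on average at the transition state, and the structure carries a synchronicity of 0.88 at the transition state. What of the double bonds drawn in the reactants? The transition state has a bond order of 1.52 for C7-C1 at the transition state, a bond order of 1.62 for C6-C9 and a bond order of 1.54 for C5-S3. The transition state is early, and along the path the bonds change in one stage.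

For the energies, the setting, unless another is named: electronic energy, ωB97M-V/def2-TZVP//B3LYP-D3(BJ)/def2-SVP, the gas phase, with a barrier measured from the separated molecules. Bending the partners into shape has its price: the electronic distortion energy of partner B at B3LYP-D3(BJ)/def2-SVP in the gas phase, 6.4 kcal/mol, is smaller than that of partner A, 12.9 kcal/mol. Against this cost stands an electronic interaction energy of -15.4 kcal/mol between the two distorted partners at the transition state at B3LYP-D3(BJ)/def2-SVP in the gas phase. The climb itself comes out as a 10.2 kcal/mol barrier above the separated molecules, in electronic energy at ωB97M-V/def2-TZVP//B3LYP-D3(BJ)/def2-SVP in the gas phase. The step ends with a reaction energy of -44.6 kcal/mol between the separate, relaxed molecules of the two sides, in electronic energy at ωB97M-V/def2-TZVP//B3LYP-D3(BJ)/def2-SVP in the gas phase.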